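`C[N@+:3]1(C#N)[CH-:1][C@H:5]1C(N)=O`

A methyl group and a cyano group sit on N3, and an amide group sits on C5, in the step drawn as `C[N@+:3]1(C#N)[CH-:1][C@H:5]1C(N)=O>>C[N:3](C#N)/[CH:1]=[CH:5]\C(N)=O`. What changes in this step is this: a carbon-nitrogen bond breaks and a carbon-carbon single bond becomes a double bond; the class of this step holds steps that start from one molecule, taken from a public data set and computed anew, that share one pattern of such changes with it. For the class it counts which bonds change and which of them share an atom, nothing else in the molecule; no member has more than 10 non-hydrogen atoms.

What is the starting molecule? It holds a three-membered ring of N3, C1 and C5. N3 carries the formal positive charge and has four bonds: to C1, to C5, to the methyl group and to the cyano group. C1 carries the formal negative charge and bears one hydrogen. C5 bears one hydrogen and the amide group. N3 and C5 are both drawn as stereocentres.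

Which bonds change? N3, C1 and C5 are the reacting atoms, and at the saddle point they form a ring of three atoms. N3-C5 breaks. C1-C5 rises to a double bond.

What is new in the product? It is the open chain `C[N:3](C#N)/[CH:1]=[CH:5]\C(N)=O`, with no ring and no formal charges. N3 now bears the methyl group, the cyano group and C1, and is neutral. C1 bears N3 and one hydrogen on the new double bond, and C5 bears the amide group and one hydrogen on it. N3 and the amide group are drawn cis across that double bond.

B3LYP-D3(BJ)/def2-SVP for energies, geometries and harmonic frequencies alike, an ideal gas at 298.15 K and 1 atm; in this class one molecule passes through the saddle point, and barriers count from the minimum at the reactant end of the path. A free energy of activation holds more than the electronic barrier: the changes in zero-point energy and thermal enthalpy, and the entropy change times minus the temperature. A correction of -1.3 kcal/mol leads from this step's barrier of 15.2 kcal/mol in electronic energy to 13.9 kcal/mol in free energy. 74 steps counted for the class: a median correction of -1.0 kcal/mol, four in five between -1.6 kcal/mol and -0.5 kcal/mol; this step's correction lies inside that range. With only the electronic barrier of a further step in hand: take off 1.0 kcal/mol, keep 0.6 kcal/mol as margin; at least four of five counted steps lay inside. What the median correction gives here, 14.2 kcal/mol, misses the computed 13.9 kcal/mol by 0.3 kcal/mol: inside the margin.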